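Notes to self on one change in an azide-alkyne pair. Start from the drawing: `Fc1c(F)c(F)c([N:5]=[N+:3]=[N-:9])c(F)c1F.FC(F)(F)C[C:2]#[CH:4]>>Fc1c(F)c(F)c(-[n:5]2[n:3][n:9][cH:4][c:2]2CC(F)(F)F)c(F)c1F`. N5 carries the pentafluorophenyl ring of the azide `[N-:9]=[N+:3]=[N:5]c1c(F)c(F)c(F)c(F)c1F`. C2 carries a methylene that leads on to the trifluoromethyl group, and C4 carries only its hydrogen. N5-C2 and N9-C4 are the new bonds. The second member keeps the same azide and takes the alkyne `[CH:4]#[C:2]COC(F)(F)F`, where an oxygen stands between the methylene and the fluorinated carbon. That is the trifluoromethoxy member. The varied group sits further off from the reacting atoms: the methylene on C2 stands between them and it.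

The forecaster reasoned that neither group would conjugate with the triple bond and that both would only pull electrons through the methylene. It reasoned that the strongly electron-poor azide would draw on the electrons of the alkyne. A poorer alkyne should then have a slightly higher barrier. The forecaster judged the trifluoromethoxy arm to be the stronger puller, which would give the trifluoromethyl member a slight advantage. Against that, the ether oxygen might offer a weak contact to the aryl ring. The forecaster expected these small effects to pull in opposite directions. It concluded that the two barriers would come out about the same, with a faint edge for the trifluoromethyl member.

Unless something else is named, barriers are counted from the separated molecules and given in electronic energy, in the gas phase, at ωB97M-V/def2-TZVP//B3LYP-D3(BJ)/def2-SVP. The blind forecast that the two barriers would come out about the same does not hold: the barrier in electronic energy above the separated molecules at ωB97M-V/def2-TZVP//B3LYP-D3(BJ)/def2-SVP in the gas phase for the trifluoromethoxy member, 14.1 kcal/mol, is lower than that for the trifluoromethyl member, 16.9 kcal/mol. On the size of the gap, the blind forecast of 0.5 kcal/mol for the gap between the two barriers in electronic energy above the separated molecules at ωB97M-V/def2-TZVP//B3LYP-D3(BJ)/def2-SVP in the gas phase came out 2.3 kcal/mol too small. Stated from one member to the other, the barrier in electronic energy above the separated molecules at ωB97M-V/def2-TZVP//B3LYP-D3(BJ)/def2-SVP in the gas phase of the trifluoromethyl member lies 2.8 kcal/mol above that of the trifluoromethoxy member.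

Now the saddle point of each member. By bond order is meant the Wiberg bond order in the IAO basis, by charge the IAO charge, at B3LYP-D3(BJ)/def2-SVP. For the position on the path, the transition state is early in both members. The varied group hangs on the side of C2. The bonds to ask about are N5-C2 and N9-C4, and with them the charges on the reacting atoms. The two members are about the same in the share of its change in bond order that N5-C2 has made, the share of its change in bond order that N9-C4 has made, the charge on N5, the charge on N9 and the charge on C4, all at the transition state. That leaves C2 itself, the carbon bearing the methylene: the charge on C2 at the transition state of the trifluoromethyl member, 0.00 e, is more positive than that at the transition state of the trifluoromethoxy member, -0.03 e.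

At the product end of the step, the reaction energy in electronic energy between the separate, relaxed molecules of the two sides at ωB97M-V/def2-TZVP//B3LYP-D3(BJ)/def2-SVP in the gas phase for the trifluoromethoxy member, -73.9 kcal/mol, is lower than that for the trifluoromethyl member, -71.9 kcal/mol. One last look at the two barriers, this time with the method used for the geometries: the barrier in electronic energy above the separated molecules at B3LYP-D3(BJ)/def2-SVP in the gas phase for the trifluoromethyl member, 10.2 kcal/mol, is higher than that for the trifluoromethoxy member, 7.4 kcal/mol.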